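`C(/c1cnccc1)=C1\N(C(=O)[C@@H]2CCCN2C1=O)[O:5][CH:7]1[CH2:3][CH2:2][CH2:6][CH2:1][CH2:4]1`

The molecule contains a six-membered ring with two ring nitrogens and a pair of carbonyl groups, and this ring shares a carbon-nitrogen bond with a saturated five-membered ring. An exocyclic alkene on the six-membered ring carries a pyridine ring, and the ring nitrogen next to the alkene carbon bonds to O5, which joins the cyclohexane ring at C7. The structure is `C(/c1cnccc1)=C1\N(C(=O)[C@@H]2CCCN2C1=O)[O:5][CH:7]1[CH2:3][CH2:2][CH2:6][CH2:1][CH2:4]1`. No bond forms or breaks: this is a cyclohexane ring passing out of its chair. The moving atoms are the ring C7-C4-C1-C6-C2-C3, and O5 rides on C7. The neural network potential OrbMol v2 gave both energies and geometries.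

The forecaster began from the parent ring, treating C7, C4, C1, C6, C2 and C3 as an ordinary cyclohexane with a single substituent, and reasoned that leaving the chair meant crossing a crest where several carbon-carbon bonds are forced towards eclipsing. O5 was judged a slim link with no hydrogen on it, which set only a modest axial penalty in the starting chair, from gauche contacts with the ring. The heavy group beyond O5 caused little concern, as rotation about the bond from O5 to the ring nitrogen could swing it away from the cyclohexane. The carbonyl groups and the pyridyl-bearing alkene seemed too remote to offer anything beyond weak dispersive contact, perhaps slightly stabilising the compact start. In the twist-boat, the forecaster reasoned, O5 would reach a pseudo-equatorial or isoclinal position and release the axial strain, placing both barrier and product slightly below the parent values. Repulsion between the lone pairs on O5 and the nitrogen was expected to stay unchanged, since the torsion about that bond could adapt freely. The rest of the molecule was therefore treated as a spectator.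

In the chair, O5 on C7 is axial. The two minima are a chair and a twist-boat. The ring's puckering amplitude is 0.54 Å in the chair, 0.58 Å in the transition state and 0.78 Å in the twist-boat. Gas-phase electronic energy is meant, measured from the first minimum, unless said otherwise. The ring makes a climb of 9.0 kcal/mol in electronic energy to the saddle point. A single starting conformer underlies the barrier. The calculation also gives a barrier of 9.5 kcal/mol in free energy at 298 K, low modes after Grimme. The potential was trained to match ωB97M-V/def2-TZVPD. On the barrier in electronic energy the forecaster gave 10.2 kcal/mol, which is 1.2 kcal/mol too high. Counted from the start, the final form is 3.7 kcal/mol higher in electronic energy. That leaves 5.3 kcal/mol in electronic energy for the reverse step. The free energy of the step at 298 K comes to 3.9 kcal/mol. For end minus start in electronic energy the guess was 5.2 kcal/mol, 1.5 kcal/mol too high. A chair with an axial group need not be the lower of the ring's two chairs. Other ways out of this chair, and the other chair, were not computed.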